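Groups on the reacting atoms, as drawn: `CCC[C@H:1]([CH3:7])[S@:5](C)=[O:9]>>CCC[CH:1]=[CH2:7].C[S:5][OH:9]`. The step drawn here, read from left to right, is a sulfoxide syn elimination. On the left stands one molecule. C1 is a secondary carbon that carries a propyl chain, the methyl carbon C7 and the sulfur S5. S5 carries a methyl group and the oxygen O9, and both C1 and S5 are drawn as stereocentres. H7 is one of the three hydrogens on C7. On the right stand two molecules: pentene, with C1 and C7 at the ends of its double bond, and methanesulfenic acid, with S5 bonded to O9 and the former H7 on O9. H7-O9 is the new bond. H7-C7 breaks, and C1-S5 breaks, which parts the carbon chain from the sulfur. C7-C1 rises to a double bond. The sulfur-oxygen bond is drawn double on the left and single on the right. Neither product has a stereocentre drawn. Everything here is at B3LYP-D3(BJ)/def2-SVP in the gas phase, the geometries and harmonic frequencies too; a reaction energy here is the product side's energy less the reactant side's, taken between the separate, relaxed molecules of the two sides; throughout this class one molecule becomes two. In electronic energy the reaction energy is 13.7 kcal/mol, with zero-point energy 11.2 kcal/mol: this step's correction comes to -2.5 kcal/mol. Zero-point energy is what vibrations hold even at absolute zero; two molecules made from one have fewer vibrations together than the one had. Class aside, over 8,144 computed steps in which one molecule becomes two, none larger than 24 non-hydrogen atoms, the median of the corrections is -3.8 kcal/mol and four in five fall between -5.0 kcal/mol and -2.4 kcal/mol; so a step of no known class is estimated by its electronic reaction energy less 3.8 kcal/mol, with 1.4 kcal/mol as the margin. -2.9 kcal/mol is the median correction of 93 counted steps of this one class; four in five of them lie from -3.2 kcal/mol to -2.5 kcal/mol; this step lies at the upper end of that range. To estimate the reaction energy with zero-point energy of a further step of this class, take 2.9 kcal/mol off its electronic reaction energy and allow 0.4 kcal/mol (how far that range reaches from its median); it is the correction's spread that the margin measures: how accurate the reaction energy is at this level is another matter. This step by the coarser rule: 9.9 kcal/mol, against 11.2 kcal/mol from the calculation, a gap of 1.3 kcal/mol, inside that rule's margin of 1.4 kcal/mol. The class's rule, worked likewise: 13.7 kcal/mol less 2.9 kcal/mol gives 10.8 kcal/mol, 0.4 kcal/mol from the computed 11.2 kcal/mol, inside the class's margin of 0.4 kcal/mol; on this step the class's rule is the closer of the two.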